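How high is the barrier for this step? Turn first to the drawing.

`[Pd+:3](<-[P:2](C1CCCCC1)(C1CCCCC1)C1CCCCC1)(<-[OH:5][B-:6](O)([c:4]1ccc(cc1)F)O)[c:1]1n(c(nc1)CNc1cc2sncc2cc1F)C>>[Pd:3]([c:4]1ccc(cc1)F)([c:1]1cnc(n1C)CNc1cc2c(cc1F)cns2)(<-[OH:5][B:6](O)O)<-[P:2](C1CCCCC1)(C1CCCCC1)C1CCCCC1`

As drawn, the step is a transmetalation from boron to palladium. Everything below comes from a calculation on this step. Both geometries and energies were produced by OrbMol v2, which is a neural network potential. What sits on palladium? Pd3 carries tricyclohexylphosphine through P2. C1 belongs to an imidazole ring whose neighbouring nitrogen carries a methyl group; the next ring carbon holds a methylene and amine link to a fluorinated benzene fused to an isothiazole ring. O5 gives its electrons to Pd3 as a hydroxyl oxygen, and the metal is drawn with a positive charge. And what sits on boron? B6 is drawn with a negative charge and four neighbours: O5, two hydroxyl groups and C4 of a para-fluorophenyl ring. The drawing leaves it out, but C4 bridges B6 and Pd3 from the start. The bond Pd3-C4 is completed, and C4-B6 is lost.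

The forecaster, shown only the drawing, saw a cationic square-plane at palladium, with C1 opposite O5 and the large phosphine opposite the site that C4 had to enter. It reasoned that the anionic, electron-rich B6 had already polarised its bond to C4 toward the metal, which made the ipso carbon a good nucleophile. The oxygen link from O5 to B6 closed a tight ring of palladium, oxygen, boron and carbon, so the transfer looked intramolecular and in need of little reorganisation. As C4 touched Pd3 at the start, the forecaster counted much of the cost of approach as already paid, leaving the aryl ring to tilt and B6 to flatten toward a neutral acid held through O5. It took the neutralising of cationic metal against anionic borate as the driving force, set against the phosphine opposite the incoming carbon, which it thought would weaken the new bond, along with ring strain and some crowding from the cyclohexyl groups. On that balance it looked for a modest barrier, a saddle point with the palladium-carbon bond a little looser than a finished one, and a well-stretched carbon-boron bond, as the ipso carbon bridged both centres.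

Now turn to the calculation. The potential mimics ωB97M-V with def2-TZVPD. What does it give for the energy? Values are gas-phase electronic energy, counted from the first minimum. The step passes over a 12.5 kcal/mol barrier. The path was traced from one starting conformer. The guess for the barrier, 10.0 kcal/mol, proved 2.5 kcal/mol too low. The end lies at 0.1 kcal/mol against the start, which counts as level.

Where does the metal-carbon contact go along the path? Pd3-C4 moves from 2.35 Å in the first minimum to 2.17 Å at the transition state and to 2.04 Å in the second minimum. The guess for the forming bond at the saddle point, 2.28 Å, lay 0.11 Å too long. And the bond to boron? In the first minimum C4-B6 is 1.65 Å, at the transition state 2.01 Å. On the breaking bond at the saddle point the forecaster named 1.90 Å, which is 0.11 Å too short. What about the rest of the frame? B6-O5 is 1.55 Å in the first minimum, 1.47 Å in the transition state and 1.40 Å in the second minimum. In the first minimum Pd3-O5 is 2.13 Å, at the transition state 2.15 Å. At the saddle point the angle C4-Pd3-O5 comes to 80°; it is 69° in the first minimum and 89° in the second minimum. At the transition state Pd3-P2 reads 2.31 Å; it is 2.27 Å in the first minimum and 2.39 Å in the second minimum. Around Pd3, C4 faces P2 and O5 faces C1 in the transition structure. Keep one limit in view as you read all this. Only this step of the coupling was computed, starting from the bound boronate.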